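In the diene `[CH2:8]=[CH:6][C:5](=[CH2:4])C` a methyl group sits on C5, next to the methylene end C4, while the other methylene end, C8, hangs on C6, which bears only hydrogen. In the partner `[CH2:2]=[C:3](Cl)C(=O)OC` one alkene carbon, C3, bears both a chlorine and a methyl ester group, and C2 is a plain methylene end.

Which bonds must change? C8-C2 forms and C4-C3 forms, and a ring of six carbons results: `COC(=O)[C@:3]1(Cl)[CH2:2][CH2:8][CH:6]=[C:5](C)[CH2:4]1`. Within the diene, C8-C6 drops to a single bond, C5-C4 drops to a single bond, and C6-C5 rises to a double bond. In the other partner C2-C3 drops to a single bond. At the transition state the reacting atoms form a ring of six atoms, in the exo shape, with the ester carbonyl group s-cis to the reacting double bond C2-C3.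

How high should the climb be? The forecaster reasoned that the methyl group helps the diene and that the ester group helps its partner. It reasoned that the second substituent on that same carbon would set the barrier slightly above that of a simple acrylate. For the reaction energy the forecaster argued that two pi bonds are traded for two sigma bonds, so that the step should release much energy. It thought that the chlorine at the new quaternary carbon would take a little of that back.

A barrier needs a convention before it has a value: barriers are counted from the separated molecules; unless something else is named they are given in electronic energy, in the gas phase, at ωB97M-V/def2-TZVP//B3LYP-D3(BJ)/def2-SVP. With that settled, the saddle point stands at a barrier of 18.2 kcal/mol in electronic energy above the separated molecules at ωB97M-V/def2-TZVP//B3LYP-D3(BJ)/def2-SVP in the gas phase. On the height of the climb, the blind forecast of 20.0 kcal/mol for the barrier in electronic energy above the separated molecules at ωB97M-V/def2-TZVP//B3LYP-D3(BJ)/def2-SVP in the gas phase was 1.8 kcal/mol too high, which counts as a hit. The blind forecast of -40.0 kcal/mol for the reaction energy in electronic energy between the separate, relaxed molecules of the two sides at ωB97M-V/def2-TZVP//B3LYP-D3(BJ)/def2-SVP in the gas phase was 10.2 kcal/mol too high.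

What does the kind of energy do to this value? As the opening move, going from electronic energy to electronic energy with zero-point energy at B3LYP-D3(BJ)/def2-SVP in the gas phase raises the barrier, counted from the separated molecules, by 1.3 kcal/mol. Next, going from electronic energy to enthalpy at B3LYP-D3(BJ)/def2-SVP in the gas phase moves the barrier, counted from the separated molecules, by 0.9 kcal/mol, which counts as about the same. The free energy is another matter, and the same saddle point carries a barrier of 32.3 kcal/mol in free energy (harmonic, 1 atm) above the separated molecules at ωB97M-V/def2-TZVP//B3LYP-D3(BJ)/def2-SVP in the gas phase. With the other treatment of the low modes the calculation finds a barrier of 33.1 kcal/mol in free energy (low modes after Grimme, 1 atm) above the separated molecules at ωB97M-V/def2-TZVP//B3LYP-D3(BJ)/def2-SVP in the gas phase.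

Which standard state is meant? The standard state of a free energy for dissolved species is a concentration of one mole per litre in place of the gas at one atmosphere. On that footing the harmonic value becomes a barrier of 30.4 kcal/mol in free energy (harmonic, 1 M) above the separated molecules at ωB97M-V/def2-TZVP//B3LYP-D3(BJ)/def2-SVP in the gas phase.

From where is the count taken? The two partners form a complex on the way to the saddle point, and this second zero yields a barrier of 21.5 kcal/mol in electronic energy above the complex of the two partners at ωB97M-V/def2-TZVP//B3LYP-D3(BJ)/def2-SVP in the gas phase.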